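Notes to self on this step. What the forecaster had: the drawn structures, the bonds that change, the level, the medium and the question. What it lacked: every number of the calculation. The reaction as drawn is `C1[CH:3]=[CH:6][CH:2]=[CH:8]1.CC[C:4]#[C:5]C(=O)C(F)(F)F>>CC[C:4]1=[C:5](C(=O)C(F)(F)F)[C@@H:8]2C[C@H:3]1[CH:6]=[CH:2]2`. The step drawn here, read from left to right, is a Diels-Alder reaction with an alkyne as the dienophile. Turning an acyl group about its bond to the alkyne carbon can give more than one saddle point, and only one of them is given here, so its barrier is not shown to be the lowest; a check of eight reactions of amide, aldehyde, trifluoromethyl ketone and diester alkynes (b3lyp-d3bj with def2-svp, up to five starts each) found two to four, the two lowest about the same in height on six, close on two. Partner A is `[CH:6]1=[CH:3]C[CH:8]=[CH:2]1`, which bears C2, C3, C6 and C8, and partner B is `CC[C:4]#[C:5]C(=O)C(F)(F)F`, which bears C4 and C5.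

Reading the drawing first. C3 and C8 are the two ends of the diene, joined through a methylene carbon in a ring of five atoms. C6 and C2 sit in the middle of the diene. C4 carries the ethyl group, and C5 carries the ketone with its trifluoromethyl group. Two bonds form, C3-C4 and C8-C5. C3-C6 and C2-C8 each drop to a single bond, and C6-C2 rises to a double bond. The triple bond C4-C5 is drawn double in the product.

The forecaster reasoned that the ketone on C5 would make the alkyne strongly electron poor. Electron flow should run from the diene into the alkyne. It reasoned that the free-energy barrier would still carry the entropy cost of bringing two molecules together. The ketone was expected to pull the barrier below that of an unactivated alkyne. The ethyl group on C4 should raise it only slightly. The forecaster reasoned that the carbonyl group would polarize the triple bond and make C4 the more electrophilic end. C3 should attack there first. C3-C4 should be the shorter forming bond, and C8-C5 should be the longer. The forecaster expected the electronic preference to outweigh the ethyl group on C4. The forecaster reasoned that a strongly exergonic step would have an early transition state. Both forming bonds should still be long there, and the diene should be only mildly distorted.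

Now the calculation. Unless something else is named, barriers are counted from the separated molecules and given in free energy (harmonic, 1 atm), in the gas phase, at ωB97M-V/def2-TZVP//B3LYP-D3(BJ)/def2-SVP. The step as a whole comes with a reaction energy of -21.4 kcal/mol between the separate, relaxed molecules of the two sides, in free energy (harmonic, 1 atm) at ωB97M-V/def2-TZVP//B3LYP-D3(BJ)/def2-SVP in the gas phase. For the climb itself, the calculation has a 28.6 kcal/mol barrier above the separated molecules, in free energy (harmonic, 1 atm) at ωB97M-V/def2-TZVP//B3LYP-D3(BJ)/def2-SVP in the gas phase. The blind forecast of 23.0 kcal/mol for the barrier in free energy (harmonic, 1 atm) above the separated molecules at ωB97M-V/def2-TZVP//B3LYP-D3(BJ)/def2-SVP in the gas phase lies 5.6 kcal/mol under the calculated value.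

On the frontier orbitals, the gap from the HOMO of partner B to the LUMO of partner A at B3LYP-D3(BJ)/def2-SVP, 7.4 eV, is larger than the gap from the HOMO of partner A to the LUMO of partner B at B3LYP-D3(BJ)/def2-SVP, 3.6 eV.

Next, the geometry of the saddle point. The optimised structure has a C3-C4 distance of 1.95 Å at the transition state. The forecast of 2.15 Å for C3-C4 is 0.20 Å longer than the calculated value. The other forming bond stands at a C8-C5 distance of 2.73 Å. The forecast of 2.45 Å for C8-C5 is 0.28 Å shorter than the calculated value. For scale, the product has a C3-C4 distance of 1.54 Å at the product end of the path and a C8-C5 distance of 1.55 Å.

By bond order is meant the Wiberg bond order in the IAO basis, by charge the IAO charge, at B3LYP-D3(BJ)/def2-SVP. The forming bonds show a C3-C4 bond order of 0.47 at the transition state and a C8-C5 bond order of 0.13. C3-C4 has covered 47% of the way to its product bond order, and C8-C5 has covered 14% of the way to its product bond order. The two forming bonds have made 31% of their change in bond order on average. Among the diene carbons the calculation has a C6-C2 bond order of 1.35, a C3-C6 bond order of 1.37 and a C2-C8 bond order of 1.56. The alkyne carbons carry a C4-C5 bond order of 2.28. On charge, partner A has given up 0.26 e of charge at the transition state, and partner B has taken up 0.26 e of charge at the transition state. The saddle point also comes with a synchronicity of 0.45 at the transition state. Along the path C3-C4 changes before C8-C5, and the path runs in one stage. The blind forecast that the transition state would be early holds: this is an early transition state.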